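In `C/[N:6]=[C:7](\C)[CH-:2][N+:1]#[C:3]c1cccc([N+](=O)[O-])c1>>C[n:6]1[c:7](C)[cH:2][n:1][c:3]1-c1cccc([N+](=O)[O-])c1` no bond is broken outright and the one bond to be made is C3-N6, while C2-C7, C3-N1 and C7-N6 each change their order. As drawn, from left to right, this step is a ring closure of a C-imidoyl nitrile ylide to an imidazole.

The reactant `C/[N:6]=[C:7](\C)[CH-:2][N+:1]#[C:3]c1cccc([N+](=O)[O-])c1` is an open chain of reacting atoms, running C3, N1, C2, C7, N6, with a nitrophenyl ring at one end. C3 bears that ring, and the nitro group stands meta to the ring carbon that holds C3; it is on none of the bonds that change. C3 is joined to N1 by a triple bond. N1 carries a formal plus charge, and its neighbour C2 carries a formal minus charge and one hydrogen, so the molecule as a whole is neutral. C2 is joined to C7 by a single bond. C7 bears a methyl group and a double bond to N6, and N6 bears the other methyl group. The two ends of the chain are C3 and N6, so C3-N6 forms and closes a ring. C3-N1 drops to a double bond, C7-N6 drops to a single bond, and C2-C7 rises to a double bond. The product `C[c:7]1[cH:2][n:1][c:3](-c2cccc([N+](=O)[O-])c2)[n:6]1C` is an imidazole, a five-membered ring with two nitrogen atoms. What is new in it: C3 now stands between N1 and N6, with the nitrophenyl ring still on it, and the formal charges on N1 and C2 are gone.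

Both barriers are electronic energies in the gas phase, counted from the reactant at its lowest located minimum, on geometries from B3LYP-D3(BJ)/def2-SVP. At B3LYP-D3(BJ)/def2-SVP this step's barrier is 1.4 kcal/mol, at B3LYP-D3(BJ)/def2-TZVP 1.6 kcal/mol: a move by +0.2 kcal/mol. The 42 steps of its class computed alike show +0.4 kcal/mol in the median for that change, eight of ten between -0.1 kcal/mol and +0.7 kcal/mol: this step lies inside that span. Between B3LYP-D3(BJ)/def2-SVP and B3LYP-D3(BJ)/def2-TZVP the class's median move is small, +0.4 kcal/mol: on a next step of this class computed alike it is the allowance that counts: 0.5 kcal/mol around the barrier at B3LYP-D3(BJ)/def2-SVP with the median added, as in eight of ten or more of these steps. On this step itself 1.4 kcal/mol with the median added gives 1.8 kcal/mol, 0.2 kcal/mol from the 1.6 kcal/mol at B3LYP-D3(BJ)/def2-TZVP: within that allowance; taken as it is, the barrier at B3LYP-D3(BJ)/def2-SVP misses that at B3LYP-D3(BJ)/def2-TZVP by 0.2 kcal/mol; this step is itself among the 42 steps counted.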